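`FC(F)[C:2]#[N+:8][N-:9][C:7]1=[C:4]([CH3:5])CCC1`

A: The bonds to settle are H5-C5 and H5-C2, in this step: `FC(F)[C:2]#[N+:8][N-:9][C:7]1=[C:4]([CH3:5])CCC1>>FC(F)/[CH:2]=[N:8]/[N:9]=[C:7]1/CCC[C:4]1=[CH2:5]`. H5-C5 breaks and H5-C2 forms, one bond of each kind.

B: Where do those atoms stand in the reactant?

A: C5 is the methyl carbon on C4. C4 and C7 are the double-bonded pair in a five-membered ring. C7 carries N9, N9 is joined to N8, and N8 is joined to C2, which bears the difluoromethyl group. N8 has a positive formal charge and N9 a negative one.

B: How many atoms lie along the way from C5 to C2?

A: Six, counting both ends: C5, C4, C7, N9, N8 and C2.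

B: What else has to change in the drawing?

A: In the product the formal charges are gone. C5-C4 rises to a double bond, C7-N9 rises to a double bond, C2-N8 drops from a triple to a double bond, and C4-C7 drops to a single bond. The step drawn here, read from left to right, is a [1,6] shift of hydrogen from a methyl group, cis to the dipole on the far carbon of the vinyl group, to the nitrile carbon of an N-vinyl nitrile imine, giving an azine. This shift is one of two rival steps of this nitrile imine, and this calculation does not show it to beat the other, ring closure to a 4H-pyrazole.

B: Which level located these structures?

A: The saddle point and the minima on both sides were optimised at B3LYP-D3(BJ)/def2-SVP. Every other level here is a single point on those geometries.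

B: Then two questions stay open. How high does the saddle point stand over the reactant, and how far does that number differ from one level to another?

A: The setting, unless another is named: electronic energy, B3LYP-D3(BJ)/def2-SVP, the gas phase, with a barrier measured from the reactant at its lowest located minimum. Let us take the other levels one at a time, beginning with the shifts. Going from B3LYP-D3(BJ)/def2-SVP to B3LYP/6-31G(d)//B3LYP-D3(BJ)/def2-SVP, in electronic energy in the gas phase, raises the barrier, counted from the reactant at its lowest located minimum, by 1.6 kcal/mol.

B: And the next level?

A: Next in line, going from B3LYP-D3(BJ)/def2-SVP to B3LYP/def2-SVP//B3LYP-D3(BJ)/def2-SVP, in electronic energy in the gas phase, raises the barrier, counted from the reactant at its lowest located minimum, by 1.9 kcal/mol.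

B: Now a level under a different name?

A: Going from B3LYP-D3(BJ)/def2-SVP to M06-2X/6-31G(d)//B3LYP-D3(BJ)/def2-SVP, in electronic energy in the gas phase, raises the barrier, counted from the reactant at its lowest located minimum, by 2.3 kcal/mol.

B: Two levels remain. Which one comes next?

A: Going from B3LYP-D3(BJ)/def2-SVP to ωB97M-V/def2-TZVP//B3LYP-D3(BJ)/def2-SVP, in electronic energy in the gas phase, raises the barrier, counted from the reactant at its lowest located minimum, by 2.4 kcal/mol. For the remaining one, going from B3LYP-D3(BJ)/def2-SVP to ωB97X-D/def2-SVP//B3LYP-D3(BJ)/def2-SVP, in electronic energy in the gas phase, moves the barrier, counted from the reactant at its lowest located minimum, by 0.7 kcal/mol: the two values count as about the same.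

B: Those are the shifts. What are the barriers themselves, in the same order of levels?

A: Level after level on the same structures (the saddle point and the minima on both sides, from B3LYP-D3(BJ)/def2-SVP), the barrier in electronic energy above the reactant at its lowest located minimum in the gas phase reads 25.6 kcal/mol at B3LYP-D3(BJ)/def2-SVP, 27.2 kcal/mol at B3LYP/6-31G(d), 27.5 kcal/mol at B3LYP/def2-SVP, 27.9 kcal/mol at M06-2X/6-31G(d), 28.0 kcal/mol at ωB97M-V/def2-TZVP and 26.3 kcal/mol at ωB97X-D/def2-SVP.

B: One question remains: what energy separates the reactant from the product?

A: The calculation assigns the step a reaction energy of -22.5 kcal/mol at B3LYP-D3(BJ)/def2-SVP in the gas phase, in electronic energy, between the reactant and the product, each at its lowest located minimum. Taking the levels in the same order, next comes a reaction energy of -23.0 kcal/mol at B3LYP/6-31G(d)//B3LYP-D3(BJ)/def2-SVP in the gas phase, in electronic energy, between the reactant and the product, each at its lowest located minimum. Then comes a reaction energy of -21.4 kcal/mol at B3LYP/def2-SVP//B3LYP-D3(BJ)/def2-SVP in the gas phase, in electronic energy, between the reactant and the product, each at its lowest located minimum. The fourth entry is a reaction energy of -26.3 kcal/mol at M06-2X/6-31G(d)//B3LYP-D3(BJ)/def2-SVP in the gas phase, in electronic energy, between the reactant and the product, each at its lowest located minimum. The fifth is a reaction energy of -28.4 kcal/mol at ωB97M-V/def2-TZVP//B3LYP-D3(BJ)/def2-SVP in the gas phase, in electronic energy, between the reactant and the product, each at its lowest located minimum. The sixth is a reaction energy of -25.4 kcal/mol at ωB97X-D/def2-SVP//B3LYP-D3(BJ)/def2-SVP in the gas phase, in electronic energy, between the reactant and the product, each at its lowest located minimum.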